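Notes to self on the boat path of this allyl shift. On seeing `C=CCOc1ccccc1C(C)=O` next to `C=CC[C@@]1(C(C)=O)C=CC=CC1=O`, the forecaster thought of a shift of the allyl group from the ether oxygen to the neighbouring ring carbon, run through a ring of six atoms. For orientation, the labelled reaction is `CC(=O)[c:8]1[c:7]([O:1][CH2:4][CH:10]=[CH2:6])cc[cH:11][cH:2]1>>CC(=O)[C@@:8]1([CH2:6][CH:10]=[CH2:4])[C:7](=[O:1])C=C[CH:11]=[CH:2]1`.

What the drawings alone say: O1-C4 breaks and C8-C6 forms. C7-O1 rises to a double bond and C4-C10 rises to a double bond, while C10-C6 drops to a single bond. C8 carries the acetyl group on both sides of the arrow, so in the product it has four carbon neighbours. The six atoms of the ring at the saddle point are O1, C4, C10, C6, C8 and C7, and the shape asked about is the boat.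

Now the forecaster's reasoning toward the barrier. It reasoned that the benzene ring would give up its special stabilisation on the way to the dienone, and that the saddle point should carry part of that cost. The forecaster argued that the allyl end would have to push against the acetyl group on C8. It thought that the boat arrangement would cost extra over the chair through eclipsing. Each of these points was expected to push the barrier up relative to the plain allyl phenyl ether, mistakenly so for the first, since that ether also gives up its ring's stabilisation in the same shift.

On geometry, the forecaster pictured a saddle point with both changing bonds stretched. It expected the breaking carbon-oxygen bond to be still partly bonded, and it expected the forming carbon-carbon bond to be the longer of the two. The forecaster assumed roughly even progress of making and breaking, so the saddle point was guessed to be central.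

On to the computed geometry, starting with the new carbon-carbon contact. The optimised saddle point has C8-C6 at 2.30 Å at the transition state, against C8-C6 at 1.58 Å at the product end of the path. The blind forecast of 2.25 Å for C8-C6 at the transition state was 0.05 Å too short, which counts as a hit. The ether bond starts as O1-C4 at 1.44 Å at the reactant end of the path, and the saddle point shows O1-C4 at 2.30 Å at the transition state. For this distance, the forecast of 1.95 Å for O1-C4 was 0.35 Å too short.

How far has each bond come? A convention I need here: the bond orders are of Wiberg's kind, in the IAO basis and the charges are IAO charges, at B3LYP-D3(BJ)/def2-SVP. In the calculation, O1-C4 has covered 78% of the way to its product bond order at the transition state, and C8-C6 has covered 35% of the way to its product bond order. Contrary to the guess of roughly even progress, these figures put breaking well ahead of making. Worth noting beside them: on average the two forming and breaking bonds stand at 57% of their change in bond order. Regarding the position on the path, the blind forecast that the transition state would be central holds: this is a central transition state.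

Energies close these notes, with their convention stated once: energies are given in electronic energy at ωB97M-V/def2-TZVP//B3LYP-D3(BJ)/def2-SVP in the gas phase, unless something else is named, and a barrier is counted from the reactant at its lowest located minimum. The products lie at a reaction energy of 11.0 kcal/mol in electronic energy between the separate, relaxed molecules of the two sides at ωB97M-V/def2-TZVP//B3LYP-D3(BJ)/def2-SVP in the gas phase. The climb to the boat saddle point comes out as a barrier of 42.6 kcal/mol in electronic energy above the reactant at its lowest located minimum at ωB97M-V/def2-TZVP//B3LYP-D3(BJ)/def2-SVP in the gas phase. The blind forecast of 38.0 kcal/mol for the barrier in electronic energy above the reactant at its lowest located minimum at ωB97M-V/def2-TZVP//B3LYP-D3(BJ)/def2-SVP in the gas phase was 4.6 kcal/mol too low.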